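`C[Si-:1](C)[S@H+:5]C1(c2cccc(Cl)c2)CC1`

Reading the drawing atom by atom. Si1 carries two methyl groups and a formal negative charge. It is bonded to S5, which has the formal positive charge. Besides Si1, S5 holds H5 and one carbon of a three-membered ring. That ring carbon also bears a phenyl ring, and the chlorine stands meta on the phenyl ring. The whole step as drawn: `C[Si-:1](C)[S@H+:5]C1(c2cccc(Cl)c2)CC1>>C[SiH:1](C)[S:5]C1(c2cccc(Cl)c2)CC1`

Comparing the two sides: on the right the formal charges are gone and the former H5 is bonded to Si1. Si1 and S5 are bonded on both sides, the methyl groups stay on Si1, and the ring carbon stays on S5. So Si1-H5 forms and S5-H5 breaks, and nothing else in the drawing changes its connections. The step drawn here, read from left to right, is a shift of a hydrogen from sulfur to silicon in the Lewis adduct of a silylene with a single thiol molecule, the second half of the insertion into the S-H bond, computed in the gas phase.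

The saddle point and the minima on both sides were optimised at B3LYP-D3(BJ)/def2-SVP. Every other level in these notes is a single point on those geometries. Open questions for later me: how high is the barrier for carrying H5 across to Si1, how far does that number differ from level to level, and what does each level give for the reaction energy?

The setting, unless another is named: electronic energy, B3LYP-D3(BJ)/def2-SVP, the gas phase, with a barrier measured from the reactant at its lowest located minimum.

Start with the level of the geometries: H5 moving over to Si1 faces a barrier of 10.5 kcal/mol at B3LYP-D3(BJ)/def2-SVP in the gas phase, in electronic energy, above the reactant at its lowest located minimum. Now the single points, keeping the same functional name in view and changing the basis set. The hydrogen shift carries a barrier of 10.2 kcal/mol at B3LYP/6-31G(d)//B3LYP-D3(BJ)/def2-SVP in the gas phase, in electronic energy, above the reactant at its lowest located minimum. With the dispersion-corrected name on that same basis set, the step has a barrier of 11.6 kcal/mol at B3LYP-D3(BJ)/6-31G(d)//B3LYP-D3(BJ)/def2-SVP in the gas phase, in electronic energy, above the reactant at its lowest located minimum. Then the other functional, on the original basis set: the saddle point lies at a barrier of 10.6 kcal/mol at PBE0-D3(BJ)/def2-SVP//B3LYP-D3(BJ)/def2-SVP in the gas phase, in electronic energy, above the reactant at its lowest located minimum.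

Now the far end of the path, where the former H5 is on Si1 and the charges of the drawing are gone. The level of the geometries puts the step at a reaction energy of -53.5 kcal/mol at B3LYP-D3(BJ)/def2-SVP in the gas phase, in electronic energy, between the reactant and the product, each at its lowest located minimum. The first single point brings a reaction energy of -57.3 kcal/mol at B3LYP/6-31G(d)//B3LYP-D3(BJ)/def2-SVP in the gas phase, in electronic energy, between the reactant and the product, each at its lowest located minimum. The second one brings a reaction energy of -55.7 kcal/mol at B3LYP-D3(BJ)/6-31G(d)//B3LYP-D3(BJ)/def2-SVP in the gas phase, in electronic energy, between the reactant and the product, each at its lowest located minimum. The third one brings a reaction energy of -55.2 kcal/mol at PBE0-D3(BJ)/def2-SVP//B3LYP-D3(BJ)/def2-SVP in the gas phase, in electronic energy, between the reactant and the product, each at its lowest located minimum.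

Back to the barrier, one level at a time and in the same order: which way does each single point differ from the level of the geometries, and by how much? With B3LYP-D3(BJ)/def2-SVP as the reference, B3LYP/6-31G(d)//B3LYP-D3(BJ)/def2-SVP moves the barrier, counted from the reactant at its lowest located minimum, by no more than 0.3 kcal/mol, in electronic energy in the gas phase: the two values count as about the same. Next on the list, with B3LYP-D3(BJ)/def2-SVP as the reference, B3LYP-D3(BJ)/6-31G(d)//B3LYP-D3(BJ)/def2-SVP gives a barrier, counted from the reactant at its lowest located minimum, that is 1.1 kcal/mol higher, in electronic energy in the gas phase. And for the remaining level, with B3LYP-D3(BJ)/def2-SVP as the reference, PBE0-D3(BJ)/def2-SVP//B3LYP-D3(BJ)/def2-SVP moves the barrier, counted from the reactant at its lowest located minimum, by no more than 0.1 kcal/mol, in electronic energy in the gas phase: the two values count as about the same.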